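Start with the drawing: `O=C1CC[N+:3](=[CH2:5])[N-:4]1.C1CC1[C:8]#[CH:7]>>O=C1CC[N:3]2[CH2:5][CH:7]=[C:8](C3CC3)[N:4]12`. In `[CH2:5]=[N+:3]1CCC(=O)[N-:4]1`, N4 carries the negative charge and sits directly on the carbonyl carbon of a five-membered ring. N3 carries the positive charge, and it holds the methylene carbon C5 outside that ring. Two ring methylene groups link N3 back to the carbonyl carbon. The other partner, `[CH:7]#[C:8]C1CC1`, is a terminal alkyne: C7 carries a hydrogen, and C8 carries the cyclopropyl group.

The product `O=C1CC[N:3]2[CH2:5][CH:7]=[C:8](C3CC3)[N:4]12` tells us how the pieces join. C5 ends up on C7, and N4 ends up on C8, the carbon with the cyclopropyl group. Two bonds form, C5-C7 and N4-C8, and a second five-membered ring closes through N3, C5, C7, C8 and N4, sharing both nitrogens with the old ring. C5-N3 drops to a single bond, and the triple bond C7-C8 ends as a double bond.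

The step drawn here, read from left to right, is a 1,3-dipolar cycloaddition of an azomethine imine to an alkyne.

The saddle point and the minima on both sides were optimised at B3LYP-D3(BJ)/def2-SVP. A synthetic chemist wants plain answers from that work. How high is the barrier for this pairing? How much energy does the step give back? And how far do those numbers differ from one level to another?

What follows is electronic energy at B3LYP-D3(BJ)/def2-SVP in the gas phase, with each barrier counted from the separated molecules, wherever nothing else is named. The calculation arrives at a barrier that comes to 3.4 kcal/mol above the separated molecules, in electronic energy at B3LYP-D3(BJ)/def2-SVP in the gas phase. For the whole step it reports a reaction energy of -61.8 kcal/mol between the separate, relaxed molecules of the two sides, in electronic energy at B3LYP-D3(BJ)/def2-SVP in the gas phase.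

Now for the other levels, each a single point on the structures already optimised. Take the change of functional to begin with, B3LYP/def2-SVP. This single point yields a barrier that comes to 11.5 kcal/mol above the separated molecules, in electronic energy at B3LYP/def2-SVP//B3LYP-D3(BJ)/def2-SVP in the gas phase. From B3LYP-D3(BJ)/def2-SVP to B3LYP/def2-SVP//B3LYP-D3(BJ)/def2-SVP the barrier, counted from the separated molecules, rises by 8.1 kcal/mol; both barriers are in electronic energy in the gas phase. What about the energy of the whole step? This level puts it at a reaction energy of -54.1 kcal/mol between the separate, relaxed molecules of the two sides, in electronic energy at B3LYP/def2-SVP//B3LYP-D3(BJ)/def2-SVP in the gas phase.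

Then the change of basis set, B3LYP-D3(BJ)/6-31G(d), where the same two questions come up again. The barrier here stands as a barrier that comes to 2.2 kcal/mol above the separated molecules, in electronic energy at B3LYP-D3(BJ)/6-31G(d)//B3LYP-D3(BJ)/def2-SVP in the gas phase. From B3LYP-D3(BJ)/def2-SVP to B3LYP-D3(BJ)/6-31G(d)//B3LYP-D3(BJ)/def2-SVP the barrier, counted from the separated molecules, falls by 1.2 kcal/mol; both barriers are in electronic energy in the gas phase. For the whole step, this last single point yields a reaction energy of -61.0 kcal/mol between the separate, relaxed molecules of the two sides, in electronic energy at B3LYP-D3(BJ)/6-31G(d)//B3LYP-D3(BJ)/def2-SVP in the gas phase.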